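A: What could the forecaster see? Only the drawn reaction `[H]/[N:5]=[C:9](O)\[C:3](C)=[N:1]\N>>C[c:3]1[n:1](N)[nH:5][c:9]1O`, the list of bonds that change, and what was asked. No energy, no length, no bond order of the calculation.

B: Then read the drawing with me. What has to happen?

A: The chain runs N5, C9, C3, N1. C9 carries the hydroxyl group and C3 the methyl group. N1 bears an amino group and N5 a hydrogen. The two end nitrogens are joined: N1-N5 forms, so a ring of four atoms closes.

B: How did the forecaster get from there to a barrier?

A: The forecaster reasoned that two carbon-nitrogen double bonds would be given up for a nitrogen-nitrogen single bond and a carbon-carbon double bond. It reasoned that this trade should cost energy. The forecaster thought the lone pairs on the two nitrogens would resist being pushed toward each other. It also expected the amino group to add repulsion to the new bond.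

B: And the position of the saddle point?

A: The forecaster expected a costly closure to have a late transition state. It pictured the two nitrogens as already close there, at a distance that should lie somewhat above a stretched single bond. For the barrier it expected a value above that of a hydrocarbon diene closure.

B: Now the calculation. How do the bonds change along the path?

A: The calculation finds that along the path the bonds change in one stage. The saddle point has a single imaginary frequency of 379i cm-1.

B: And the geometry of the new bond?

A: The calculation gives N1-N5 measuring 1.94 Å at the transition state, and then N1-N5 measuring 1.53 Å at the product end of the path.

B: How far is the bonding along? State the convention as well.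

A: Here bond orders are Wiberg bond orders in the IAO basis and charges are IAO charges, at B3LYP-D3(BJ)/def2-SVP. The calculation gives an N1-N5 bond order of 0.61 at the transition state, and N1-N5 has covered 64% of the way to its product bond order.

B: What of the ring's other three bonds?

A: The calculation gives a C9-N5 bond order of 1.16, a C9-C3 bond order of 1.56 and a C3-N1 bond order of 1.08.

B: Then the energies. What is the convention?

A: In this conversation energies are given in electronic energy at ωB97M-V/def2-TZVP//B3LYP-D3(BJ)/def2-SVP in the gas phase, unless something else is named, and a barrier is counted from the minimum at the reactant end of the path. The calculation gives a reaction energy of 57.8 kcal/mol in electronic energy between the minima at the two ends of the path at ωB97M-V/def2-TZVP//B3LYP-D3(BJ)/def2-SVP in the gas phase.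

B: How high is the climb, and what do the other functionals say?

A: By the calculation, on this one geometry the barrier in electronic energy above the minimum at the reactant end of the path in the gas phase comes to 69.0 kcal/mol at B3LYP-D3(BJ)/def2-SVP, 72.0 kcal/mol at M06-2X/def2-TZVP and 70.4 kcal/mol at ωB97M-V/def2-TZVP.

B: Go through the guesses one at a time. The position of the saddle point?

A: On that, the blind forecast that the transition state would be late holds: the saddle point is late.

B: The distance between the nitrogens?

A: For the length, the blind forecast of 1.80 Å for N1-N5 at the transition state came out 0.14 Å too short, which counts as a hit.

B: And the height?

A: On the energy, the blind forecast of 52.0 kcal/mol for the barrier in electronic energy above the minimum at the reactant end of the path at ωB97M-V/def2-TZVP//B3LYP-D3(BJ)/def2-SVP in the gas phase came out 18.4 kcal/mol too low.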